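Take the step `Br[C:5]([CH:4]=[CH2:9])=[CH2:8].CCC[CH:6]=[O:7]>>CCC[C@@H:6]1[CH2:9][CH:4]=[C:5](Br)[CH2:8][O:7]1`: C9-C6 is a new bond and C8-O7 is a new bond. The bonds that give way are drawn double bonds: C9-C4 drops to a single bond, C5-C8 drops to a single bond and C6-O7 drops to a single bond, while C4-C5 rises to a double bond. The bromine stays on C5, which belongs to the diene, and the propyl group stays on C6, which belongs to the aldehyde. In the drawn product, C6, C9, C4, C5, C8 and O7 make up a six-membered ring, with its double bond between C4 and C5. The step drawn here, read from left to right, is a hetero-Diels-Alder reaction of a diene with a heterodienophile.

At the saddle point of this step the reacting atoms form a ring of six atoms, and the shape is exo, with propyl as the reference group. That saddle point and the minima on both sides were optimised at B3LYP-D3(BJ)/def2-SVP in the gas phase; every other level discussed here is a single point on those structures. What height does the saddle point have at the level of the optimisation? What does each single point give for the barrier and for the reaction energy? And how large is each shift against the level of the optimisation?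

Unless the sentence names something else, read every energy as electronic energy at B3LYP-D3(BJ)/def2-SVP in the gas phase and every barrier as measured from the separated molecules. The comparison starts from a barrier of 24.0 kcal/mol at B3LYP-D3(BJ)/def2-SVP in the gas phase, in electronic energy, above the separated molecules. For the step as a whole, the calculation adds a -27.6 kcal/mol reaction energy at B3LYP-D3(BJ)/def2-SVP in the gas phase, in electronic energy, between the separate, relaxed molecules of the two sides.

The first single point is B3LYP/def2-SVP, which shares its basis set with the level of the optimisation. What does the saddle point come to there? This single point yields a barrier of 30.6 kcal/mol at B3LYP/def2-SVP//B3LYP-D3(BJ)/def2-SVP in the gas phase, in electronic energy, above the separated molecules. From B3LYP-D3(BJ)/def2-SVP to B3LYP/def2-SVP//B3LYP-D3(BJ)/def2-SVP the barrier, counted from the separated molecules, rises by 6.6 kcal/mol; both barriers are in electronic energy in the gas phase. For the whole step, the same single point returns a -22.1 kcal/mol reaction energy at B3LYP/def2-SVP//B3LYP-D3(BJ)/def2-SVP in the gas phase, in electronic energy, between the separate, relaxed molecules of the two sides.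

Next comes M06-2X/6-31G(d), which differs from the level of the optimisation in both functional and basis set. Here the saddle point comes out with a barrier of 25.4 kcal/mol at M06-2X/6-31G(d)//B3LYP-D3(BJ)/def2-SVP in the gas phase, in electronic energy, above the separated molecules. From B3LYP-D3(BJ)/def2-SVP to M06-2X/6-31G(d)//B3LYP-D3(BJ)/def2-SVP the barrier, counted from the separated molecules, rises by 1.4 kcal/mol; both barriers are in electronic energy in the gas phase. The two ends of the step are separated by a -34.2 kcal/mol reaction energy at M06-2X/6-31G(d)//B3LYP-D3(BJ)/def2-SVP in the gas phase, in electronic energy, between the separate, relaxed molecules of the two sides.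

One single point remains. It assigns the saddle point a barrier of 29.7 kcal/mol at ωB97X-D/def2-TZVP//B3LYP-D3(BJ)/def2-SVP in the gas phase, in electronic energy, above the separated molecules. From B3LYP-D3(BJ)/def2-SVP to ωB97X-D/def2-TZVP//B3LYP-D3(BJ)/def2-SVP the barrier, counted from the separated molecules, rises by 5.7 kcal/mol; both barriers are in electronic energy in the gas phase. The two ends of the step are then separated by a -27.4 kcal/mol reaction energy at ωB97X-D/def2-TZVP//B3LYP-D3(BJ)/def2-SVP in the gas phase, in electronic energy, between the separate, relaxed molecules of the two sides.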